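Here is the drawing: `Fc1ccc([C:4]#[N+:8][O-:5])cc1.FC(F)(F)[C:7]#[C:2]C(F)(F)F>>Fc1ccc(-[c:4]2[n:8][o:5][c:2](C(F)(F)F)[c:7]2C(F)(F)F)cc1`. On the left, C4 carries a fluorinated benzene ring and is triple-bonded to N8, which has a formal plus charge and bears O5 with a formal minus charge. In the second reactant, C7 and C2 are the two carbons of a triple bond, and each carries a trifluoromethyl group. Two bonds form, C4-C7 and O5-C2. The product has a five-membered ring with nitrogen and oxygen side by side.

The step drawn here, read from left to right, is a 1,3-dipolar cycloaddition of a nitrile oxide to an alkyne.

How high is the climb to the saddle point, where the reacting atoms form a ring of five atoms? And which figure do I write in my notebook as the barrier, given that the kind of energy, the method and the solvent can all change it?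

What follows is electronic energy at ωB97M-V/def2-TZVP on geometries from B3LYP-D3(BJ)/def2-SVP in the gas phase, with each barrier counted from the separated molecules, wherever nothing else is named. The starting figure is a 7.9 kcal/mol barrier at ωB97M-V/def2-TZVP//B3LYP-D3(BJ)/def2-SVP in the gas phase, in electronic energy, above the separated molecules.

Now I work through the kinds of energy. With zero-point energy included, the calculation places an 8.3 kcal/mol barrier at ωB97M-V/def2-TZVP//B3LYP-D3(BJ)/def2-SVP in the gas phase, in electronic energy with zero-point energy, above the separated molecules.

The enthalpy of activation is the difference in enthalpy between the transition state and the starting molecules, the heat taken up on reaching the saddle point at constant pressure. For this step, enthalpy comes out as an 8.1 kcal/mol barrier at ωB97M-V/def2-TZVP//B3LYP-D3(BJ)/def2-SVP in the gas phase, in enthalpy, above the separated molecules.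

Free energy is the next stop, and there the saddle point stands at a 20.4 kcal/mol barrier at ωB97M-V/def2-TZVP//B3LYP-D3(BJ)/def2-SVP in the gas phase, in free energy (harmonic, 1 atm), above the separated molecules. Seen as a shift, the barrier, counted from the separated molecules, rises by 12.5 kcal/mol when free energy (harmonic, 1 atm) takes the place of electronic energy at B3LYP-D3(BJ)/def2-SVP in the gas phase. Treating the low modes differently gives a 21.4 kcal/mol barrier at ωB97M-V/def2-TZVP//B3LYP-D3(BJ)/def2-SVP in the gas phase, in free energy (low modes after Grimme, 1 atm), above the separated molecules. Changing the standard state gives an 18.5 kcal/mol barrier at ωB97M-V/def2-TZVP//B3LYP-D3(BJ)/def2-SVP in the gas phase, in free energy (harmonic, 1 M), above the separated molecules for the harmonic treatment. For the low-mode treatment, the same change gives a 19.5 kcal/mol barrier at ωB97M-V/def2-TZVP//B3LYP-D3(BJ)/def2-SVP in the gas phase, in free energy (low modes after Grimme, 1 M), above the separated molecules.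

Next, keep the structures and change the method. Level after level on the same structures (the saddle point and the minima on both sides, from B3LYP-D3(BJ)/def2-SVP), the barrier in electronic energy above the separated molecules in the gas phase reads 4.4 kcal/mol at B3LYP-D3(BJ)/def2-SVP, 8.4 kcal/mol at M06-2X/6-311+G(d,p), 8.0 kcal/mol at PBE0-D3(BJ)/def2-TZVP and 7.9 kcal/mol at ωB97M-V/def2-TZVP. Read as a shift, with B3LYP-D3(BJ)/def2-SVP as the reference, M06-2X/6-311+G(d,p)//B3LYP-D3(BJ)/def2-SVP gives a barrier, counted from the separated molecules, that is 4.0 kcal/mol higher, in electronic energy in the gas phase. Likewise, with B3LYP-D3(BJ)/def2-SVP as the reference, PBE0-D3(BJ)/def2-TZVP//B3LYP-D3(BJ)/def2-SVP gives a barrier, counted from the separated molecules, that is 3.6 kcal/mol higher, in electronic energy in the gas phase.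

Last comes the solvent, with two continuum models for each of two solvents. The barrier, counted from the separated molecules, moves by 1.0 kcal/mol on the way from the gas phase into a conductor-like polarizable continuum model of acetonitrile, at B3LYP-D3(BJ)/def2-SVP, in electronic energy: the two values count as about the same. Then the barrier, counted from the separated molecules, moves by 0.9 kcal/mol on the way from the gas phase into the SMD (solvation model based on density) continuum model of acetonitrile, at B3LYP-D3(BJ)/def2-SVP, in electronic energy: the two values count as about the same. For the second solvent, the barrier, counted from the separated molecules, moves by 0.5 kcal/mol on the way from the gas phase into a conductor-like polarizable continuum model of toluene, at B3LYP-D3(BJ)/def2-SVP, in electronic energy: the two values count as about the same. In its other model, the barrier, counted from the separated molecules, rises by 1.3 kcal/mol on the way from the gas phase into the SMD (solvation model based on density) continuum model of toluene, at B3LYP-D3(BJ)/def2-SVP, in electronic energy.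

Where does the step lead?

The step shows a reaction energy of -77.6 kcal/mol at B3LYP-D3(BJ)/def2-SVP in the gas phase, in electronic energy, between the minima at the two ends of the path.

It also shows a reaction energy of -83.4 kcal/mol at ωB97M-V/def2-TZVP//B3LYP-D3(BJ)/def2-SVP in the gas phase, in electronic energy, between the minima at the two ends of the path.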